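I start with what the forecaster could see: two drawn molecules, the labelled atoms, the list of bonds that change, and the questions asked. What it could not see was any length, any energy, any bond order from the calculation.

The reaction is `Br[C:6]#[N+:3][O-:5].O=C1CCC[CH:7]=[C:4]1F>>O=C1CCC[C@H:7]2[O:5][N:3]=[C:6](Br)[C@@:4]12F`. I fix the names before going on: partner A is `[O-:5][N+:3]#[C:6]Br`, which bears N3, O5 and C6, and partner B is `O=C1CCC[CH:7]=[C:4]1F`, which bears C4 and C7. From the drawing, C6-C4 forms and O5-C7 forms. That closes a new ring onto the cyclohexenone ring. C4 carries the fluorine and sits next to the ketone carbon. C7 carries a hydrogen. In the product C4 has four bonds to atoms other than hydrogen.

Now the forecaster's reasoning, kept short. The forecaster reasoned that the filled orbital of the dipole would talk mainly to the empty orbital of the alkene. It thought that this orbital would weigh more on the carbon beta to the ketone, and, mistakenly, that the carbon end of the dipole would normally go there; that orbital pairing in fact favours the oxygen end, where a nitrile oxide's filled orbital weighs more. Here the carbon end goes to the fluorinated carbon, so on its mistaken premise the forecaster expected an extra cost in the barrier. It expected the carbon-oxygen bond to be the easier one to make and thus the tighter contact at the saddle point. The carbon-carbon bond should then be the longer contact, in the forecaster's view. The forecaster argued that bringing two partners into one ring would add to the free-energy cost. It also reasoned that long contacts and a ring closure releasing much energy should put the saddle point near the reactant side.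

Now I go through the calculation item by item. Geometry comes before energy. The reacting atoms form a ring of five atoms at the saddle point, and the optimised structure has C6-C4 at 2.26 Å at the transition state. On that carbon-carbon contact, the forecast of 2.35 Å for C6-C4 was 0.09 Å too long, which counts as a hit. The other new contact is next: I find O5-C7 at 2.25 Å. The forecast of 2.10 Å for O5-C7 was 0.15 Å too short, which counts as a hit.

The vibration is my next check. The saddle point carries a single imaginary frequency of 410i cm-1.

Next question: how high is the climb? I need a convention before I quote any energy: what follows is free energy (low modes after Grimme, 1 M) at ωB97M-V/def2-TZVP on geometries from B3LYP-D3(BJ)/def2-SVP in the gas phase wherever nothing else is named, with each barrier counted from the complex of the two partners. With that settled, the computed result is a 17.6 kcal/mol barrier in free energy (low modes after Grimme, 1 M) above the complex of the two partners at ωB97M-V/def2-TZVP//B3LYP-D3(BJ)/def2-SVP in the gas phase. For this height, the blind forecast of 21.0 kcal/mol for the barrier in free energy (low modes after Grimme, 1 M) above the complex of the two partners at ωB97M-V/def2-TZVP//B3LYP-D3(BJ)/def2-SVP in the gas phase was 3.4 kcal/mol too high. The far side of the path comes with a reaction energy in free energy (low modes after Grimme, 1 M) between the minima at the two ends of the path at ωB97M-V/def2-TZVP//B3LYP-D3(BJ)/def2-SVP in the gas phase that comes to -41.0 kcal/mol.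

Last question: where along the path does the saddle point sit? I need one definition for that: by bond order is meant the Wiberg bond order in the IAO basis, by charge the IAO charge, at B3LYP-D3(BJ)/def2-SVP. Then C6-C4 has made 26% of its change in bond order at the transition state, and O5-C7 has made 27% of its change in bond order. I also note that along the path the bonds change in one stage. As to the position of the saddle point, the blind forecast that the transition state would be early holds: this is an early transition state.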